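At the reactant end of the path lie two partners, the ketene `O=C=CCl` and the aldehyde `O=CC1CC1`. With the reacting atoms labelled they read `O=[C:1]=[CH:2]Cl` and `C1CC1[CH:6]=[O:7]`. C1 is the central carbon of the ketene: it holds an oxygen by a double bond on one side and C2 by a double bond on the other, and C2 carries the chlorine and a hydrogen. In the aldehyde, C6 carries a hydrogen and the cyclopropyl group, and it holds O7 by a double bond. That cyclopropyl group is a three-membered carbon ring, and it is a bystander in the drawn reaction.

The product is `O=C1O[C@@H](C2CC2)[C@@H]1Cl`, or with labels `O=[C:1]1[C@@H:2](Cl)[C@H:6](C2CC2)[O:7]1`. It holds a four-membered ring of three carbons and one oxygen. Reading the drawings atom by atom, C2-C6 is a new bond and C1-O7 is a new bond. C2-C1 drops to a single bond, and C6-O7 drops to a single bond. The drawings settle which atoms end up joined. They leave open how the path runs, how high it climbs and how the bond changes are shared out along it.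

Does the ring close in a single passage, or is there a stop on the way? The path runs in one stage.

To follow that passage, the terms of the account are needed: barriers are counted from the complex of the two partners; unless something else is named they are given in electronic energy, in the gas phase, at B3LYP-D3(BJ)/def2-SVP. Likewise, by bond order is meant the Wiberg bond order in the IAO basis. The atoms to watch are the two pairs that end up joined, C2 with C6 and C1 with O7. Near the reactant end of the stretch they stand like this: at 2% of the stretch of the path in which the bonds change the electronic energy at B3LYP-D3(BJ)/def2-SVP in the gas phase is 10.4 kcal/mol above the complex of the two partners, with C2-C6 at 2.75 Å (bond order 0.03), C1-O7 at 2.14 Å (0.14).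

How high is the summit of the path? For the transition state the calculation finds a barrier in electronic energy above the complex of the two partners at B3LYP-D3(BJ)/def2-SVP in the gas phase that comes to 19.0 kcal/mol. Beside it stands a barrier in electronic energy above the complex of the two partners at ωB97M-V/def2-TZVP//B3LYP-D3(BJ)/def2-SVP in the gas phase that comes to 21.6 kcal/mol.

Where on the path does that summit lie? The transition state lies at 31% of the stretch of the path in which the bonds change. As for its character, judged by how far the bond changes have come, the transition state is central.

Do the two new bonds change together or one after the other? The place to look is the saddle point, with its two forming contacts side by side. There, C1-O7 is further along than C2-C6 at the transition state. The next thing to look at is where each bond passes the midpoint of its own change: C1-O7 reaches half of its change at 29% of the stretch of the path in which the bonds change, and C2-C6 reaches half of its change at 47% of that stretch.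

What remains is the product end of the stretch, where the ring of the drawn product is in view. The same two pairs of atoms are the ones to look at once more, now as members of that ring. At 99% of the stretch of the path in which the bonds change the electronic energy at B3LYP-D3(BJ)/def2-SVP in the gas phase is 13.5 kcal/mol below the complex of the two partners, with C2-C6 at 1.63 Å (bond order 0.92), C1-O7 at 1.37 Å (1.00).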